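Three bonds have to change in `N#Cc1ccc[c:6]([S@+:9]([CH2-:4])[CH2:5][CH3:2])c1>>N#Cc1ccc[c:6]([S:9][CH3:4])c1.[CH2:5]=[CH2:2]`: H2-C4 has to form, while H2-C2 and C5-S9 have to break. The step drawn here, read from left to right, is an alpha',beta elimination of a free sulfonium ylide over five centres, the ylide carbon taking the beta hydrogen, giving an alkene and a sulfide. The single reactant is a neutral molecule with two formal charges: S9 carries the positive one, and C4, a methylene carbon bound to S9, carries the negative one. S9 holds three different carbon substituents, namely C4, the ethyl group through C5 and the aromatic ring through C6, and it is drawn with a defined configuration. The ethyl group consists of C5, the methylene carbon on sulfur, and C2, its methyl carbon, which bears H2. The aromatic ring has a cyano group meta to C6. On the product side stand two neutral molecules. One is the sulfide, in which S9 bears the aromatic ring and a methyl group and has no formal charge: H2 passes from C2 to C4, and C4 carries three hydrogens. The other is ethene, made of C5 and C2, each with two hydrogens, and C2-C5 rises to a double bond. All energies are electronic energies in the gas phase; the two levels differ in how the energy is computed, not in the structures: the geometries are those of B3LYP-D3(BJ)/def2-SVP; a reaction energy is the difference between the separate, relaxed molecules of the two sides. For this step the calculation gives a reaction energy of -35.8 kcal/mol at B3LYP/def2-SVP and of -30.2 kcal/mol at B3LYP-D3(BJ)/def2-SVP; the shift is +5.6 kcal/mol. In this class, with 62 steps counted, the shift has a median of +7.5 kcal/mol, eight of ten from +5.4 kcal/mol to +10.6 kcal/mol; this step, not one of those counted, lies inside that span. For a further step of this class, add 7.5 kcal/mol to the value at B3LYP/def2-SVP, and the result estimates that step's reaction energy at B3LYP-D3(BJ)/def2-SVP, usually to within 3.1 kcal/mol, as far as that span reaches from the median; the margin tells how well the one level can stand in for the other in this class, not how accurate either is. Applied to this step, the rule turns -35.8 kcal/mol into -28.3 kcal/mol (plus 7.5 kcal/mol), where B3LYP-D3(BJ)/def2-SVP gives -30.2 kcal/mol; the difference, 1.9 kcal/mol, is inside the margin; the rule aside, 5.6 kcal/mol separates the value at B3LYP/def2-SVP from the value at B3LYP-D3(BJ)/def2-SVP.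

How often such an estimate holds was counted on some computed cases of the class; for further cases it may hold less often.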